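We write the step on the board: `C(N(C(=O)Nc1nc2ccccc2s1)c1[c:2]cc(cc1Cl)C(F)(F)F)[CH:6]=[CH2:8]>>c1(cc(Cl)c2[c:2](c1)[CH2:8][CH:6]CN2C(=O)Nc1sc2ccccc2n1)C(F)(F)F`. Let us look at what surrounds the reacting atoms. C2 is the ring carbon with the unpaired electron. One neighbour of C2 is the ring carbon that carries nitrogen, and the other neighbour bears hydrogen. Chlorine stands on the other ring carbon next to the nitrogen-bearing one, and the trifluoromethyl group stands on the next ring carbon past the hydrogen-bearing neighbour. That nitrogen also holds a carbonyl group and the allyl group. In the allyl group, a methylene links nitrogen to C6, and C6 is double-bonded to the terminal carbon C8. As drawn, C8-C2 forms and C8-C6 becomes a single bond, and in the product the unpaired electron stands on C6. The step is an attack of an aryl radical on an allyl group that closes a six-membered ring.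

Now our questions. How far apart are C8 and C2 in the transition structure? And how long is C8-C6 there? The optimised structure has a C8-C2 separation of 2.33 Å at the transition state, with a C8-C6 separation of 1.35 Å in the transition state. Around that we place C8-C6 measuring 1.32 Å in the path's first minimum and C8-C6 measuring 1.49 Å at the path's product end. Beside these stands C8-C2 measuring 1.51 Å in the path's last minimum.

How high is the climb to that transition state? OrbMol v2 (a neural network potential) gave both energies and geometries. For the energies, values are gas-phase electronic energy, measured from the reactant-side minimum. The step has a barrier of 3.5 kcal/mol. And where does the step finish? We arrive at a -39.9 kcal/mol reaction energy between the path's two minima. The path began from one initial conformer. The potential was built to copy ωB97M-V with def2-TZVPD.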